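`COC(=O)[N:4]=[N+:5]=[N-:6].C[CH:2]=[CH2:7]`

Let us begin with what sits where. N4 carries the ester group, C2 carries a methyl group, and C7 is a bare methylene end. On the board we have `COC(=O)[N:4]=[N+:5]=[N-:6].C[CH:2]=[CH2:7]>>COC(=O)[N:4]1[N:5]=[N:6][CH2:7][C@H:2]1C`. We see two bonds form, N4-C2 and N6-C7. C2-C7 drops to a single bond, and N4-N5 drops to a single bond. The product carries a ring of five atoms. The step drawn here, read from left to right, is a 1,3-dipolar cycloaddition of an azide to an alkene.

What would one guess from these structures alone? The forecaster reasoned that the ester group would pull down the lowest empty orbital of the azide. The forecaster judged the alkene unactivated and expected no strong acceleration from charge transfer. The forecaster expected some cost from the methyl group next to the ester group. It concluded that the barrier should be an ordinary one. For the reaction energy, the forecaster reasoned that two sigma bonds replacing two pi bonds should be strongly favorable. It thought that a weak nitrogen-nitrogen double bond in the ring and the lost conjugation between azide and ester should moderate that. It concluded that the step should be clearly downhill but not enormously so.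

Before we write an energy down, we fix one convention: what follows is electronic energy at ωB97M-V/def2-TZVP on geometries from B3LYP-D3(BJ)/def2-SVP in the gas phase, with each barrier counted from the separated molecules, wherever nothing else is named. The calculation gives a barrier that comes to 19.9 kcal/mol above the separated molecules, in electronic energy at ωB97M-V/def2-TZVP//B3LYP-D3(BJ)/def2-SVP in the gas phase. The blind forecast of 19.0 kcal/mol for the barrier in electronic energy above the separated molecules at ωB97M-V/def2-TZVP//B3LYP-D3(BJ)/def2-SVP in the gas phase lies 0.9 kcal/mol under the calculated value and counts as a hit.

Now we walk through the kinds of energy. Zero-point energy is the vibrational energy a molecule keeps even at the bottom of its well. With that term in, we have a barrier that comes to 21.2 kcal/mol above the separated molecules, in electronic energy with zero-point energy at ωB97M-V/def2-TZVP//B3LYP-D3(BJ)/def2-SVP in the gas phase. Enthalpy comes next, with a barrier that comes to 20.5 kcal/mol above the separated molecules, in enthalpy at ωB97M-V/def2-TZVP//B3LYP-D3(BJ)/def2-SVP in the gas phase. For free energy we write a barrier that comes to 33.1 kcal/mol above the separated molecules, in free energy (harmonic, 1 atm) at ωB97M-V/def2-TZVP//B3LYP-D3(BJ)/def2-SVP in the gas phase. The treatment of the low modes brings us to a barrier that comes to 33.7 kcal/mol above the separated molecules, in free energy (low modes after Grimme, 1 atm) at ωB97M-V/def2-TZVP//B3LYP-D3(BJ)/def2-SVP in the gas phase. Switching the standard state, we arrive at a barrier that comes to 31.8 kcal/mol above the separated molecules, in free energy (low modes after Grimme, 1 M) at ωB97M-V/def2-TZVP//B3LYP-D3(BJ)/def2-SVP in the gas phase. Back with harmonic modes, we note a barrier that comes to 31.2 kcal/mol above the separated molecules, in free energy (harmonic, 1 M) at ωB97M-V/def2-TZVP//B3LYP-D3(BJ)/def2-SVP in the gas phase.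

Now the starting point of the count. The two partners also form a complex, a minimum at the reactant end of the path. Starting there, the calculation arrives at a barrier that comes to 22.5 kcal/mol above the complex of the two partners, in electronic energy at ωB97M-V/def2-TZVP//B3LYP-D3(BJ)/def2-SVP in the gas phase. From the same minimum we also note a barrier that comes to 24.6 kcal/mol above the complex of the two partners, in free energy (low modes after Grimme, 1 M) at ωB97M-V/def2-TZVP//B3LYP-D3(BJ)/def2-SVP in the gas phase. How far apart do the two zeros lie? Counted from the complex of the two partners the barrier in electronic energy at B3LYP-D3(BJ)/def2-SVP in the gas phase is 5.1 kcal/mol higher than counted from the separated molecules. One caution: in a basis of this size each partner borrows the other's basis functions once the two are close, which lowers the complex and the transition state by a few kcal/mol against the separated molecules (basis-set superposition).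

Now we follow the step to its end. We write down a reaction energy of -32.5 kcal/mol between the separate, relaxed molecules of the two sides, in electronic energy at ωB97M-V/def2-TZVP//B3LYP-D3(BJ)/def2-SVP in the gas phase. The blind forecast of -26.0 kcal/mol for the reaction energy in electronic energy between the separate, relaxed molecules of the two sides at ωB97M-V/def2-TZVP//B3LYP-D3(BJ)/def2-SVP in the gas phase lies 6.5 kcal/mol over the calculated value. The path shows a reaction energy of -29.9 kcal/mol between the minima at the two ends of the path, in electronic energy at ωB97M-V/def2-TZVP//B3LYP-D3(BJ)/def2-SVP in the gas phase. We also note a reaction energy of -25.7 kcal/mol between the minima at the two ends of the path, in electronic energy at B3LYP-D3(BJ)/def2-SVP in the gas phase.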